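`COC[CH:2]=[C:8](C)C.C[C:7](=[O:10])[O:1][OH:9]`

Let us stand at the board and read the groups as drawn. C8 carries two methyl groups. C2 carries one hydrogen and a methoxymethyl arm, with the ether oxygen one carbon away from C2. In the other partner, O9 carries H9 and is bonded to O1. O1 sits on C7, which also bears the carbonyl oxygen O10 and a methyl group. We write the whole step as `COC[CH:2]=[C:8](C)C.C[C:7](=[O:10])[O:1][OH:9]>>COC[C@H:2]1[C:8](C)(C)[O:9]1.C[C:7]([OH:10])=[O:1]`. The step drawn here, read from left to right, is an epoxidation of an alkene by a peracid (the Prilezhaev reaction).

Reading across the arrow, C2-O9, C8-O9 and H9-O10 form, while O9-H9 and O9-O1 break. O9 ends up on both C2 and C8, and H9 ends up on O10.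

What would one expect from these structures alone? The forecaster reasoned that the two methyl groups on C8 would make the double bond rich in electrons, and that the ether oxygen would damp this somewhat. The forecaster concluded that the net effect would be a nucleophilic alkene, so the barrier should be kept down. The forecaster assumed a single transition state with no intermediate, so the path should run in one stage. The forecaster argued that O9-O1 would have to lengthen to unmask the electrophilic oxygen, and that C8-O9 would trail behind it. The forecaster pictured a moderate oxygen-oxygen elongation at the transition state, so that state should be central.

Now we walk the path with the calculation. Unless something else is named, barriers are counted from the complex of the two partners and given in electronic energy, in the gas phase, at B3LYP-D3(BJ)/def2-SVP. The bond orders are of Wiberg's kind, in the IAO basis.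

We keep our eyes on O9 and its neighbours C2, C8, O1 and H9: at 25% of the stretch of the path in which the bonds change, the electronic energy at B3LYP-D3(BJ)/def2-SVP in the gas phase is 15.3 kcal/mol above the complex of the two partners, with C2-O9 at 2.22 Å (bond order 0.20), C8-O9 at 2.22 Å (0.17), H9-O10 at 1.67 Å (0.13), O9-H9 at 1.00 Å (0.74), O9-O1 at 1.73 Å (0.65).

Where does the transition state lie? The transition state is reached at 34% of the stretch of the path in which the bonds change. The blind forecast that the transition state would be central does not hold: the several forming and breaking bonds have made 24% of their change in bond order at the transition state, on average: by that measure (under 40% early, over 60% late) it is early; where it lies on the way, in per cent of the stretch, is another measure.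

How high is the climb? The calculation gives a barrier of 24.8 kcal/mol at ωB97M-V/def2-TZVP//B3LYP-D3(BJ)/def2-SVP in the gas phase, in electronic energy, above the complex of the two partners. Right beside it stands a barrier of 16.0 kcal/mol at B3LYP-D3(BJ)/def2-SVP in the gas phase, in electronic energy, above the complex of the two partners. The blind forecast of 15.0 kcal/mol for the barrier in electronic energy above the complex of the two partners at B3LYP-D3(BJ)/def2-SVP in the gas phase lies 1.0 kcal/mol under the calculated value and counts as a hit.

Do the bonds change together or one after the other? Along the path C2-O9 and C8-O9 change together, and along the path H9-O10 and O9-H9 change together. How do O9-O1 and H9-O10 stand to each other? Along the path O9-O1 changes before H9-O10. Turning to the sequence at O9: the blind forecast that O9-O1 would change before C8-O9 along the path has the numbers leaning its way: the bond orders put O9-O1 ahead, though the lead is not wide enough on every measure for a firm call. As for the overall shape of the path, the forecast that the path would run in one stage holds: along the path the bonds change in one stage.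

Now O9-O1 and H9-O10 take our eye on the board: at 76% of the stretch of the path in which the bonds change, the electronic energy at B3LYP-D3(BJ)/def2-SVP in the gas phase is 1.8 kcal/mol below the complex of the two partners, with C2-O9 at 1.72 Å (bond order 0.70), C8-O9 at 1.75 Å (0.64), H9-O10 at 1.47 Å (0.30), O9-H9 at 1.13 Å (0.56), O9-O1 at 2.21 Å (0.09).

At 76% of that stretch the path is not yet at its end: the energy there lies 54.4 kcal/mol above the minimum at the product end of the path. Then comes a reaction energy of -56.2 kcal/mol at B3LYP-D3(BJ)/def2-SVP in the gas phase, in electronic energy, between the minima at the two ends of the path.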